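The step as drawn is `Clc1ccc([CH:6]=[N+:9]=[N-:7])cc1.C[C:5]#[C:3]Br>>C[C:5]1=[C:3](Br)[C@@H:6](c2ccc(Cl)cc2)[N:9]=[N:7]1`. As drawn, from left to right, this step is a 1,3-dipolar cycloaddition of a diazo compound to an alkyne.

On the diazo side, `[N-:7]=[N+:9]=[CH:6]c1ccc(Cl)cc1`, the carbon C6 carries one hydrogen and a benzene ring with a chlorine para to it, and C6 is double-bonded to N9. N9 carries the formal positive charge and is double-bonded to the end nitrogen, N7, which carries the formal negative charge. On the alkyne side, `C[C:5]#[C:3]Br`, a triple bond joins C3 and C5. C3 carries a bromine and C5 carries a methyl group.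

Each end of the chain C6, N9, N7 meets one alkyne carbon: C6 goes to the bromine-bearing carbon C3, and N7 goes to the methyl-bearing carbon C5. Two bonds form, C6-C3 and N7-C5. The bond C6-N9 drops to a single bond. C3-C5, drawn triple in the alkyne, is drawn double in the product. N7-N9 is drawn double on both sides of the arrow. The formal charges on N9 and N7 are absent from the product as drawn. The carbon-bromine bond and the carbon-chlorine bond stay as drawn.

The product has a new five-membered ring made of C3, C5, N7, N9 and C6. Its saturated carbon C6 holds the hydrogen and the chlorophenyl group and is a stereocentre as drawn, while the bromine on C3 and the methyl group on C5 sit at the two ends of the ring's carbon-carbon double bond.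

Barriers from the separated molecules, in electronic energy, in the gas phase, on geometries optimised at B3LYP-D3(BJ)/def2-SVP. This step's barrier is 18.4 kcal/mol at M06-2X/def2-TZVP and 16.0 kcal/mol at ωB97M-V/def2-TZVP: it moves by -2.4 kcal/mol. Its class, 226 steps computed alike, has a median of -1.9 kcal/mol for that change, with eight of ten from -2.4 kcal/mol to -1.4 kcal/mol: this step lies at the lower edge of that span. A next step of this class computed alike: its barrier at M06-2X/def2-TZVP plus the class's median, give or take 0.5 kcal/mol, is what to expect at ωB97M-V/def2-TZVP: it held in eight of ten or more of these steps. Held against this step: the sum, 16.5 kcal/mol, lies 0.5 kcal/mol from the barrier at ωB97M-V/def2-TZVP, 16.0 kcal/mol: inside the allowance.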